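`[H]/[N:8]=[C:6](/C)[C:7](=[O:3])[NH:9]O`

N9-N8 has to form and N9-C7 has to break, and this is the reaction that carries both: `[H]/[N:8]=[C:6](/C)[C:7](=[O:3])[NH:9]O>>C[C:6]([NH:8][NH:9]O)=[C:7]=[O:3]`. What changes in this step is this: a nitrogen-nitrogen bond forms, a carbon-nitrogen bond breaks, a carbon-carbon single bond becomes a double bond and a carbon-nitrogen double bond becomes a single bond; the class of this step holds steps that start from one molecule, taken from a public data set and computed anew, that share one pattern of such changes with it. The class takes in which changing bonds share an atom and leaves out all else in a structure; in size the members go up to 9 non-hydrogen atoms.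

What are you looking at on the left? One open-chain molecule, a hydroxamic acid with an imine next to its carbonyl group. Take the chain atom by atom. C6 bears a methyl group and is double-bonded to N8, and N8 carries one hydrogen. C6 is joined by a single bond to C7, the carbonyl carbon, which holds O3 as its double-bonded oxygen. C7 also holds N9, and N9 carries one hydrogen and a hydroxyl group. Where do the two reacting nitrogens stand in this drawing? N8 and N9 sit on neighbouring carbons, C6 and C7, with no bond between them. Which bonds change? N9-C7 breaks and N9-N8 forms, C6-N8 drops to a single bond, and C7-C6 rises to a double bond. At the saddle point N8, C6, C7 and N9 form a ring of four atoms, and O3 lies outside it. What do you have on the right? A ketene: C7 has double bonds to C6 and O3, and C6 bears the methyl group and N8. What is new is a nitrogen-nitrogen chain, with N8 carrying its hydrogen and N9, and N9 carrying its hydrogen and the hydroxyl group.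

The geometries come from B3LYP-D3(BJ)/def2-SVP; the barriers, electronic energies in the gas phase, count from the minimum at the reactant end of the path. 77.8 kcal/mol at B3LYP-D3(BJ)/def2-SVP, 80.9 kcal/mol at ωB97M-V/def2-TZVP: this step's barrier moves by +3.1 kcal/mol between the two. The 67 steps of its class computed alike show +2.0 kcal/mol in the median for that change, eight of ten between -0.9 kcal/mol and +4.8 kcal/mol: this step lies inside that span. The class's median move, +2.0 kcal/mol, is smaller than the allowance, so it is the allowance that counts; the barrier at ωB97M-V/def2-TZVP of a next step computed alike is estimated by its barrier at B3LYP-D3(BJ)/def2-SVP with the class's median added, give or take 2.9 kcal/mol: eight of ten or more of the counted steps lay inside. This step itself: 77.8 kcal/mol at B3LYP-D3(BJ)/def2-SVP against 80.9 kcal/mol at ωB97M-V/def2-TZVP, 3.1 kcal/mol apart; with the median added 79.8 kcal/mol, 1.1 kcal/mol apart: within the allowance. This step is one of the 67 steps counted.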